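In the bicyclic lactone `O=[C:10]1[C@H:9]2[CH:11]=[C:3](Cl)[C@@H:6]([O:1]1)[C:5](c1cccs1)=[CH:4]2`, the bridgehead C6 carries the ring oxygen O1 and has the chlorine-bearing C3 and the thienyl-bearing C5 as neighbours. The other bridgehead, C9, carries the carbonyl carbon C10 and has the alkene carbons C11 and C4 as neighbours. O1 and C10 are joined, so the ester group forms a two-atom bridge between C6 and C9. The carbocycle has six ring atoms and two double bonds. The step as drawn is `O=[C:10]1[C@H:9]2[CH:11]=[C:3](Cl)[C@@H:6]([O:1]1)[C:5](c1cccs1)=[CH:4]2>>O=[C:10]=[O:1].Cl[c:3]1[cH:11][cH:9][cH:4][c:5](-c2cccs2)[cH:6]1`. Two bonds break, C9-C10 and C6-O1: carbon dioxide leaves, and the carbocycle remains as a benzene ring bearing the chlorine and the thienyl group. As drawn, from left to right, this step is a retro-Diels-Alder loss of carbon dioxide from the bicyclic adduct of a 2-pyrone and an alkyne.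

From the structures one would expect the step to run in a single smooth stage with no intermediate. The forecaster reasoned that stretching C6-O1 would put allylic cation character on C6. The forecaster took the thienyl group on C5 to stabilize that character, probably mistakenly, since C5 is the middle carbon of the allyl unit and the charge cannot spread by resonance into a group there. An acyl carbon such as C10 should gain little from polarizing C9-C10. So C6-O1 should change before C9-C10. The forecaster reasoned that a strongly exothermic step should have an early transition state, and that the stabilization of the new ring would be only partly developed there. The forecaster thought that the thienyl group would shave a little off the barrier.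

For the numbers that come next, the level is B3LYP-D3(BJ)/def2-SVP in the gas phase and the energies are given in electronic energy, unless something else is named; a barrier is counted from the minimum at the reactant end of the path. For the bonds, the bond orders are of Wiberg's kind, in the IAO basis. Attention goes to C9-C10 and C6-O1, the two bridge bonds. 5% into the stretch of the path in which the bonds change, the electronic energy at B3LYP-D3(BJ)/def2-SVP in the gas phase stands at 6.6 kcal/mol above the minimum at the reactant end of the path; C9-C10 is 1.58 Å long (bond order 0.86), C6-O1 is 1.61 Å long (0.81).

Where on the path does the transition state lie? The transition state lies at 36% of the stretch of the path in which the bonds change. Concerning that position, the blind forecast that the transition state would be early holds: judged by how far the bond changes have come, the transition state is early. At the transition state, C9-C10 is less advanced than C6-O1.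

Do C6-O1 and C9-C10 change together or one after the other? The blind forecast that C6-O1 would change before C9-C10 along the path has the numbers leaning in its favour: they put C6-O1 ahead, though not by enough on every measure for a firm call. Bond by bond, C6-O1 reaches half of its change at 36% of the stretch of the path in which the bonds change; C9-C10 reaches half of its change at 49% of that stretch. The blind forecast that the path would run in one stage holds: along the path the bonds change in one stage.

How high is the climb to this transition state? Recomputed on the same geometry, it comes out as a 21.4 kcal/mol barrier in electronic energy above the minimum at the reactant end of the path at ωB97M-V/def2-TZVP//B3LYP-D3(BJ)/def2-SVP in the gas phase. The profile along the path itself carries a 17.2 kcal/mol barrier in electronic energy above the minimum at the reactant end of the path at B3LYP-D3(BJ)/def2-SVP in the gas phase. The blind forecast of 27.0 kcal/mol for the barrier in electronic energy above the minimum at the reactant end of the path at B3LYP-D3(BJ)/def2-SVP in the gas phase came out 9.8 kcal/mol too high.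

The bonds to look at remain C9-C10 and C6-O1. 73% into the stretch of the path in which the bonds change, the electronic energy at B3LYP-D3(BJ)/def2-SVP in the gas phase stands at 2.9 kcal/mol below the minimum at the reactant end of the path; C9-C10 is 2.12 Å long (bond order 0.21), C6-O1 is 2.18 Å long (0.09). The point at 73% of that stretch is not the path's end: its energy stands 49.6 kcal/mol above the minimum at the product end of the path. The calculation arrives at a -52.5 kcal/mol reaction energy in electronic energy between the minima at the two ends of the path at B3LYP-D3(BJ)/def2-SVP in the gas phase.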